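`[CH:3]#[N+:6][CH2-:5].CC(C)(C)[C:1]#[CH:9]>>CC(C)(C)[C:1]1=[CH:9][CH:3]=[N:6][CH2:5]1`

`[CH:3]#[N+:6][CH2-:5].Fc1ccc([C:1]#[CH:9])cc1>>Fc1ccc([C:1]2=[CH:9][CH:3]=[N:6][CH2:5]2)cc1`

Read from left to right, both reactions drawn here are of one class: each is a 1,3-dipolar cycloaddition of a nitrile ylide to an alkyne.

The tert-butyl member and the 4-fluorophenyl member share one nitrile ylide, `[CH:3]#[N+:6][CH2-:5]`, a chain of three heavy atoms. C3 carries one hydrogen and a triple bond to N6, N6 bears the formal positive charge, and C5, a methylene end, bears the formal negative charge. The partner in each case is a terminal alkyne: `CC(C)(C)[C:1]#[CH:9]` in the tert-butyl member and `Fc1ccc([C:1]#[CH:9])cc1` in the 4-fluorophenyl member. In both, C9 carries a hydrogen and C1 carries the substituent. The same changes of the drawing apply to both reactions: C3-C9 forms, C5-C1 forms, and C9-C1 drops to a double bond. No bond breaks as drawn. The one group that is changed stands directly on C1, an atom that gains a bond: a tert-butyl group in the tert-butyl member, and in the 4-fluorophenyl member a 4-fluorophenyl group, whose fluorine sits on the ring carbon opposite the attachment to C1. The products are `CC(C)(C)[C:1]1=[CH:9][CH:3]=[N:6][CH2:5]1` and `Fc1ccc([C:1]2=[CH:9][CH:3]=[N:6][CH2:5]2)cc1`. Each is a five-membered ring with one nitrogen atom. There C3 is double-bonded to N6, and C5 is a methylene carbon between N6 and C1.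

Both kinds of energy are computed on one set of geometries, optimised at B3LYP-D3(BJ)/def2-SVP, with the harmonic frequencies from there; all barriers here come from one level, B3LYP-D3(BJ)/def2-SVP, in the gas phase; the zero of both barriers is the separated molecules; a gap is called only where it is larger than 1.0 kcal/mol; for the free energies every molecule counts as an ideal gas at 1 atm and 298.15 K; two freely moving molecules have become one body at the saddle point, which trades translation and rotation for vibration, and the free energy counts this trade where the electronic energy does not.

In electronic energy the calculation gives 8.9 kcal/mol for the tert-butyl member and 6.4 kcal/mol for the 4-fluorophenyl member; the 4-fluorophenyl member's is the lower by 2.5 kcal/mol.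

In free energy, the tert-butyl member has a barrier of 20.2 kcal/mol and the 4-fluorophenyl member one of 17.7 kcal/mol: the 4-fluorophenyl member has the lower barrier, by 2.5 kcal/mol.

The change from electronic energy to free energy moves the tert-butyl member's barrier by +11.3 kcal/mol and the 4-fluorophenyl member's by +11.3 kcal/mol; the gap, the 4-fluorophenyl member's barrier less the tert-butyl member's, stays at -2.5 kcal/mol: unchanged to the tenth.

Among 164 counted pairs that 191 reactions of the class form, a gap moves by 0.5 kcal/mol in the median where a barrier moves by 12.4 kcal/mol (sizes alone), and by 1.1 kcal/mol or less in eight pairs of ten; where the gap is called in electronic energy, in 113 pairs, the order holds in free energy in 100, turns in 1 and is too close to call in 12; this pair is among those counted.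

With a further pair of the class in view, take the gap in electronic energy as the estimate of the gap in free energy, usually to within 1.1 kcal/mol; against a gap's 0.5 kcal/mol, a barrier's own median move is 12.4 kcal/mol: twice as much or more; what is counted is what the change of the kind of energy does to a pair's gap, not the error of the harmonic treatment.

Here the gap moves by 0.0 kcal/mol, which is within the allowance of 1.1 kcal/mol; the 4-fluorophenyl member has the lower barrier in electronic energy and in free energy alike: the order holds.

How often such an estimate holds was counted on some computed cases of the class; for further cases it may hold less often.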